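`[CH2:3]=[O+:8][O-:1].Clc1cccc([CH:6]=[CH2:7])c1`

Same in both reactions: the three-atom reagent `[CH2:3]=[O+:8][O-:1]`, with C3 as its carbon end, O8 in the middle carrying the formal plus charge, and O1 at the far end carrying the formal minus charge. Also the same is the vinyl group, with C6 attached to the ring and C7 as the methylene end. Drawn for the 3-chlorophenyl member, the step is `[CH2:3]=[O+:8][O-:1].Clc1cccc([CH:6]=[CH2:7])c1>>Clc1cccc([C@@H:6]2[CH2:3][O:8][O:1][CH2:7]2)c1`. Two bonds form, C3-C6 and O1-C7, while C3-O8 and C6-C7 each drop to a single bond. The product contains a five-membered ring with two neighbouring oxygens.

What changes is the group on C6: 3-chlorophenyl in `[CH2:7]=[CH:6]c1cccc(Cl)c1`, pentafluorophenyl in `[CH2:7]=[CH:6]c1c(F)c(F)c(F)c(F)c1F`. C6 gains a bond in this step, so the change sits directly on a reacting atom. C7, its neighbour, is the atom where O1-C7 forms, and the ring substituents themselves lie further off.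

Open points for these notes: does the swap move the barrier, and in which direction? Does the bond at C6 respond, or the one at its neighbour, or both? Does the end of the step move too?

Barrier comes first. Convention for the energies: energies are given in electronic energy at ωB97M-V/def2-TZVP//B3LYP-D3(BJ)/def2-SVP in the gas phase, unless something else is named, and a barrier is counted from the separated molecules. Between the two members, going from the 3-chlorophenyl member to the pentafluorophenyl member raises the barrier in electronic energy above the separated molecules at ωB97M-V/def2-TZVP//B3LYP-D3(BJ)/def2-SVP in the gas phase by 1.3 kcal/mol, from -4.2 kcal/mol to -2.9 kcal/mol.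

Now each transition state, one bond at a time. For the bond orders and charges behind the progress statements, by bond order is meant the Wiberg bond order in the IAO basis, by charge the IAO charge, at B3LYP-D3(BJ)/def2-SVP. The group stands on C6. The bond to ask about now is C3-C6. The optimised structures have C3-C6 at 2.47 Å and O1-C7 at 2.36 Å at the transition state of the 3-chlorophenyl member, and C3-C6 at 2.48 Å and O1-C7 at 2.31 Å at the transition state of the pentafluorophenyl member. The two members are about the same in the C3-C6 distance, the charge on C3, the charge on O1, the charge on C6 and the charge on C7, all at the transition state.

Then the bond one atom along from the group, O1-C7. O1-C7 at the transition state of the pentafluorophenyl member, 2.31 Å, is shorter than that bond at the transition state of the 3-chlorophenyl member, 2.36 Å.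

Which of the two new bonds has come further in each member? O1-C7 and C3-C6 are about equally far along at the transition state of the 3-chlorophenyl member, and O1-C7 and C3-C6 are about equally far along at the transition state of the pentafluorophenyl member. And where along the path do the saddle points sit? In the calculation, the transition state is early in both members.

Where does the step end? The reaction energy in electronic energy between the separate, relaxed molecules of the two sides at ωB97M-V/def2-TZVP//B3LYP-D3(BJ)/def2-SVP in the gas phase for the 3-chlorophenyl member, -69.0 kcal/mol, and that for the pentafluorophenyl member, -68.5 kcal/mol, are about the same.

Last, to set beside the two barriers from the start of these notes: the barrier in electronic energy above the separated molecules at B3LYP-D3(BJ)/def2-SVP in the gas phase for the 3-chlorophenyl member, -7.1 kcal/mol, is lower than that for the pentafluorophenyl member, -6.0 kcal/mol.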